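The ring in which the bonds change has five atoms at the transition state of `C/[CH:3]=[S+:2]/[O-:9].C=CC(=O)[CH:4]=[CH2:8]>>C=CC(=O)[C@@H:4]1[O:9][S:2][C@@H:3](C)[CH2:8]1`.

Which atoms come from which molecule? The sulfur compound `C/[CH:3]=[S+:2]/[O-:9]` gives a row of three: C3, which carries the methyl group and one hydrogen; S2, with a positive formal charge; and O9, with a negative one. The ketone `C=CC(=O)[CH:4]=[CH2:8]` gives two: C4, the vinyl carbon on the carbonyl group, and C8, the methylene end of the same vinyl group.

What of the rest of the ketone? Its second vinyl group and its carbonyl group are drawn the same on both sides of the arrow. They end up as an acryloyl group on C4.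

Which ends meet? The row of three has C3 and O9 as its ends, and the vinyl group has C8 and C4. C3 meets C8 and O9 meets C4, so the methylene end goes to the carbon and the inner vinyl carbon goes to the oxygen.

Which bonds does that touch? Two bonds form, C3-C8 and O9-C4, both in this step. The drawn double bonds C3-S2 and C8-C4 each drop to a single bond.

What does the product look like? The product `C=CC(=O)[C@H:4]1[CH2:8][C@H:3](C)[S:2][O:9]1` has a ring of five atoms as drawn, running O9, S2, C3, C8, C4 and back to O9. S2 stands between O9 and C3 with two single bonds, and neither S2 nor O9 bears a formal charge. C8 is a methylene group between C3 and C4. C3 and C4 are both stereocentres as drawn.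

How high is the barrier to closing this ring?

Energies are electronic, at B3LYP-D3(BJ)/def2-SVP; the barrier is counted from the complex of the two partners; each number in a solvent rests on single points at the gas-phase geometries and is set against the gas phase; 0.5 kcal/mol or less counts as about the same. The saddle point of this step is exo, with the ketone's carbonyl group s-cis to the reacting double bond C8-C4. For this ring closure the calculation finds a barrier of 12.8 kcal/mol in the gas phase.

With the conductor-like model, acetonitrile lowers the barrier by 0.5 kcal/mol; toluene lowers it by 0.2 kcal/mol: both count as about the same as in the gas phase. With SMD, acetonitrile lowers the barrier by 1.3 kcal/mol; toluene lowers it by 0.9 kcal/mol. Between the conductor-like model and SMD the barrier differs most for acetonitrile: by 0.8 kcal/mol, SMD's being the lower.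

The charges are IAO charges. The labelled atoms are the methyl-bearing carbon C3, the sulfur S2 and the oxygen O9 of the sulfur compound and the vinyl carbons C4 and C8 of the ketone; C3-C8 and O9-C4 form, and C3-S2 and C8-C4 each drop to a single bond. Signs aside, the labelled atoms bear 0.38 e less charge at the transition state than at the reactant end of the path. Take 100 steps computed alike whose labelled atoms bear over 0.10 e less charge, signs aside, at the transition state: acetonitrile in the conductor-like model lowers the barrier in 31 of them, leaves it about the same in 36 and raises it in 33; this step is among the 36 with about the same barrier; in SMD acetonitrile lowers this step's barrier. This step's gas-phase barrier is better taken from ωB97M-V/def2-TZVP, which on the same geometries gives 20.8 kcal/mol.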